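Which bonds change in the step `CCOC(=O)[C@@:1]1(C(F)(F)F)[CH2:5][C:4](=O)[O:2]1>>CCOC(=O)[C:1](C(F)(F)F)=[CH2:5].O=[C:4]=[O:2]`, and where does its barrier stand within its class? The step drawn here, read from left to right, is a loss of carbon dioxide from a beta-lactone ([2+2] cycloreversion to an alkene). The bonds that have to break are C5-C4 and C1-O2, and no pair of atoms that stands apart in the reactant is joined in the products. C5-C1, a single bond in the reactant, rises to a double bond. O2-C4, also a single bond in the reactant, rises to a double bond as well. The reactant is a four-membered ring of C1, C5, C4 and O2. C4 is a carbonyl carbon whose second oxygen stands outside the ring, and C5 is a methylene carbon. C1 is a stereocentre with four different partners: O2, C5, the trifluoromethyl group and the ethyl ester group, which is attached through its carbonyl carbon. In the alkene, C1 bears those two groups and is double-bonded to C5, a methylene end, and the drawing has no stereocentre. The second product is carbon dioxide, in which C4 is double-bonded to O2 and to the former carbonyl oxygen. No structure was relaxed in a solvent model: each such model acts on the gas-phase geometries as they are; a barrier is counted from the reactant at its lowest located minimum; every barrier here is an electronic energy at B3LYP-D3(BJ)/def2-SVP. For this step the calculation gives a barrier of 41.2 kcal/mol in the gas phase and of 41.1 kcal/mol in a conductor-like polarizable continuum model of acetonitrile, a shift of -0.1 kcal/mol with the change of medium. Taking the 172 counted steps of the class together, the shift of the barrier has -4.1 kcal/mol as its median and -6.8 kcal/mol to -0.6 kcal/mol as the span of eight in ten; this step belongs to those counted and lies above that span. As for a further step of this class, take 4.1 kcal/mol off the value in the gas phase, and the result estimates that step's barrier in the conductor-like model of acetonitrile, the margin being 3.5 kcal/mol (so far does the span reach from its median); the margin is on the shift alone, not on how true the continuum model is; more than half of the median shift is margin here (3.5 kcal/mol of 4.1 kcal/mol): the direction carries to a further step, the size much less so. On the present step 41.2 kcal/mol less 4.1 kcal/mol comes out at 37.1 kcal/mol; computed in the conductor-like model of acetonitrile, the barrier is 41.1 kcal/mol, and that leaves 4.0 kcal/mol, outside the margin; the barrier in the gas phase, left as it is, lies 0.1 kcal/mol from the value computed in the conductor-like model of acetonitrile: nearer than the rule's estimate.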